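`C[C:2]1=[CH:1][C@H:8](C)[S:9](=O)(=O)[CH2:6]1`

Two bonds must break, C8-S9 and C6-S9, in the reaction `C[C:2]1=[CH:1][C@H:8](C)[S:9](=O)(=O)[CH2:6]1>>C[C:2](/[CH:1]=[CH:8]\C)=[CH2:6].O=[S:9]=O`. As drawn, from left to right, this step is a cheletropic loss of sulfur dioxide from a 3-sulfolene to a diene. The reactant is a sulfone whose ring has five members. In it, S9 carries two oxygen atoms and is joined to C6, a methylene carbon, and to C8, a stereocentre that bears one hydrogen and a methyl group. C6 is bonded to C2, which bears a second methyl group and is doubly bonded to C1. C1 bears one hydrogen and is singly bonded to C8. The product side holds two separate molecules. One is sulfur dioxide, with S9 bonded to two oxygen atoms alone. The other is an open-chain diene, in which C2-C6 rises to a double bond, C1-C8 rises to a double bond and C1-C2 drops to a single bond. The C1-C8 double bond is drawn cis, with C2 and the methyl group on C8 on the same side. The energies are electronic, in the gas phase; reaction energies are differences between the separate, relaxed molecules of the two sides; the geometries come from B3LYP-D3(BJ)/def2-SVP and stay the same at both levels. For this step the calculation gives a reaction energy of 21.6 kcal/mol at M06-2X/def2-TZVP and of 22.3 kcal/mol at ωB97M-V/def2-TZVP: the reaction energy shifts by +0.7 kcal/mol. For this class (493 counted steps), the same change of level shifts the reaction energy by +0.8 kcal/mol in the median, by +0.4 kcal/mol to +1.5 kcal/mol in eight of ten; this step, one of those counted, lies inside that span. For a further step of this class, its reaction energy at M06-2X/def2-TZVP plus 0.8 kcal/mol stands for the one at ωB97M-V/def2-TZVP, usually to within 0.7 kcal/mol, that span's farthest reach from its median; such a margin covers the move from one level to the other and says nothing of the error left at the second. Worked on this step, 21.6 kcal/mol plus 0.8 kcal/mol makes 22.4 kcal/mol; at ωB97M-V/def2-TZVP the calculation gives 22.3 kcal/mol, 0.1 kcal/mol away, inside the margin.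

How often such an estimate holds was counted on some computed cases of the class; for further cases it may hold less often.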